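`C[CH:4]([C:5](=O)O)[C:3](=O)[NH2:9]`

Start with what the drawing puts around the reacting atoms: C4 bears one hydrogen and a methyl group, and it carries two carbonyl carbons, C5 of a carboxylic acid group and C3 of a primary amide group, whose nitrogen is N9. The step as drawn runs `C[CH:4]([C:5](=O)O)[C:3](=O)[NH2:9]>>C[CH:4]=[C:3]=O.O=[C:5](O)[NH2:9]`. A carbon-nitrogen bond forms, a carbon-carbon bond breaks, a carbon-nitrogen bond breaks and a carbon-carbon single bond becomes a double bond: this pattern the step shares with the other members of its class, steps that start from one molecule, all from two public data sets, all recomputed alike. The class takes in which changing bonds share an atom and leaves out all else in a structure; in size the members go up to 10 non-hydrogen atoms.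

You start from the single molecule `C[CH:4]([C:3]([NH2:9])=O)[C:5](=O)O` and end with two, `C[CH:4]=[C:3]=O` and `[NH2:9][C:5](=O)O`. Where does the nitrogen go? C3-N9 breaks and C5-N9 forms: N9 passes from the amide carbon to the acid carbon. And what happens to the acid carbon? C4-C5 breaks, which parts it from C4. What becomes of C4-C3? It rises to a double bond. At the saddle point the reacting atoms C3, C4, C5 and N9 form a ring of four atoms. What is new in the products? One is a ketene, in which C3 has double bonds to C4 and to its oxygen, and C4 bears the methyl group and a hydrogen. The other is a carbamic acid, in which C5 bears N9 beside its hydroxyl group and its carbonyl oxygen.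

Gas phase, electronic energies, barriers from the minimum at the reactant end of the path; the geometries come from B3LYP-D3(BJ)/def2-SVP. 71.3 kcal/mol at B3LYP/def2-SVP, 71.2 kcal/mol at B3LYP-D3(BJ)/def2-SVP: this step's barrier moves by -0.1 kcal/mol between the two. Over 419 steps of the class, computed alike, that change has a median of -0.5 kcal/mol; its middle eight tenths run from -1.5 kcal/mol to +0.1 kcal/mol: this step lies inside that span. In the median the class hardly moves, by -0.5 kcal/mol: what matters is the allowance; what carries over to a next step computed alike is the barrier at B3LYP/def2-SVP plus the class's median, with an allowance of 1.0 kcal/mol, as an estimate of the barrier at B3LYP-D3(BJ)/def2-SVP: it held in eight of ten or more of these steps. With nothing added this step's barriers at B3LYP/def2-SVP and at B3LYP-D3(BJ)/def2-SVP lie 0.1 kcal/mol apart; the sum with the median, 70.8 kcal/mol, is 0.4 kcal/mol off, within the allowance; on this step the median added makes the miss larger, not smaller. This step is itself among the 419 steps counted.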